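The question is this: in the step `O[C:8](O)=[O:2].C=[CH:7]C>>C=[C:7](C)[O:2][CH:8](O)O`, what does the transition state look like and how high is the barrier?

The forecaster could see the two structures, the bonds that change, the level and the medium, and it could see no number of the calculation. Partner A is `C=[CH:7]C`, which bears H7 and C7, and partner B is `[O:2]=[C:8](O)O`, which bears O2 and C8. In partner A, C7 is the central alkene carbon: it carries a methyl group, H7 and a double bond to the terminal carbon. In partner B, C8 is the carbonyl carbon: it carries O2 by a double bond, and two hydroxyl groups as well. Across the step, C7-O2 forms, H7-C8 forms, C7-H7 breaks and C8-O2 drops to a single bond. Two bonds form and one breaks. The hydrogen H7 has to leave C7 and reach C8, and O2 has to reach across to C7. The atoms H7, C7, O2 and C8 make up a ring of four atoms at the transition state. The product keeps the double bond of partner A, with O2 now on C7 and the former H7 now on C8, which still holds its two hydroxyl groups.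

The forecaster reasoned that such a tight ring would be electronically unfavourable, with poor overlap for the moving hydrogen. It thought that C7-H7 was among the stronger bonds of its kind. It expected H7 to travel essentially as a hydride toward C8. The forecaster judged C8 to be only weakly electrophilic because two hydroxyl groups flanked it. It concluded that the barrier would lie in the range of forbidden four-center hydrogen shifts. It expected C7-O2 to be advanced but still long at the transition state. H7 should stand roughly midway between C7 and C8. The forecaster judged the step to be uphill, and it concluded that the transition state would lie late on the path.

Now to the calculation, taking the geometry of the saddle point bond by bond. The optimised transition state has H7-C8 measuring 1.37 Å at the transition state, and the forecast of 1.45 Å for H7-C8 came out 0.08 Å too long, which counts as a hit. For scale, the finished bond is H7-C8 measuring 1.11 Å at the product end of the path. For the carbon-oxygen bond that forms, the saddle point has C7-O2 measuring 1.82 Å at the transition state, and the forecast of 1.85 Å for C7-O2 came out 0.03 Å too long, which counts as a hit. Its finished form is C7-O2 measuring 1.37 Å at the product end of the path. The bond that breaks has C7-H7 measuring 1.10 Å at the reactant end of the path, then C7-H7 measuring 1.36 Å at the transition state.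

The next question is how far each bond has changed. By bond order is meant the Wiberg bond order in the IAO basis, by charge the IAO charge, at B3LYP-D3(BJ)/def2-SVP. The bond order of H7-C8 at the transition state, 0.40, and that of C7-O2, 0.43, are about the same. The two remaining bonds show a C7-H7 bond order of 0.43 at the transition state and a C8-O2 bond order of 1.14. Measured against the ends of the path, H7-C8 has covered 44% of the way to its product bond order. Likewise, C7-O2 has covered 42% of the way to its product bond order. For the breaking bond, C7-H7 has covered 55% of the way to its product bond order. On average the three forming and breaking bonds stand at 47% of their change in bond order, and the calculation assigns a synchronicity of 0.92 at the transition state. Along the path the bonds change in one stage. As to the look of the transition state, the blind forecast that the transition state would be late does not hold: the transition state is central.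

Charge also shifts between the two molecules on the way to this point. Partner A has given up 0.14 e of charge at the transition state, and partner B has taken up 0.14 e of charge at the transition state. Atom by atom, the calculation places -0.10 e on C7 at the reactant end of the path, then 0.18 e on C7 at the transition state. It places 0.13 e on H7 at the reactant end of the path, then 0.07 e on H7 at the transition state. The carbonyl pair completes the set of reacting atoms. Its oxygen carries -0.52 e on O2 at the reactant end of the path, then -0.57 e on O2 at the transition state. Its carbon carries 0.67 e on C8 at the reactant end of the path, then 0.62 e on C8 at the transition state.

What remains is the cost of reaching this structure. Unless something else is named, an energy here is an electronic energy at ωB97M-V/def2-TZVP on geometries from B3LYP-D3(BJ)/def2-SVP in the gas phase, and a barrier is counted from the separated molecules. The cost divides into the distortion of each partner and the interaction between them. The electronic distortion energy of partner B at B3LYP-D3(BJ)/def2-SVP in the gas phase, 27.3 kcal/mol, is smaller than that of partner A, 35.0 kcal/mol. The 35.0 kcal/mol of electronic energy to distort partner A, the 27.3 kcal/mol of electronic energy to distort partner B and the electronic interaction energy of 32.0 kcal/mol between them add up to the barrier of 94.3 kcal/mol in electronic energy above the separated molecules at B3LYP-D3(BJ)/def2-SVP in the gas phase. The answer to the question of height is that the step faces a 96.8 kcal/mol barrier in electronic energy above the separated molecules at ωB97M-V/def2-TZVP//B3LYP-D3(BJ)/def2-SVP in the gas phase, and the blind forecast of 72.0 kcal/mol for the barrier in electronic energy above the separated molecules at ωB97M-V/def2-TZVP//B3LYP-D3(BJ)/def2-SVP in the gas phase came out 24.8 kcal/mol too low.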